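In `C=C/[CH:6]=[CH:3]\[CH:7]=[CH:2]/[CH2:4]c1ccccc1Cl>>C=C[CH2:6]/[CH:3]=[CH:7]\[CH:2]=[CH:4]\c1ccccc1Cl`, C4 carries a benzene ring and C6 carries a vinyl group. The benzene ring has a chlorine on the ring carbon next to the one bound to C4. The step drawn here, read from left to right, is a [1,5]-sigmatropic hydrogen shift.

What is the reactant? It is an open carbon chain, and its benzene ring is the only ring in the molecule. The vinyl group is joined to C6, C6 is double-bonded to C3, C3 is singly bonded to C7, C7 is double-bonded to C2, and C2 is singly bonded to C4. With the vinyl group, that makes three carbon-carbon double bonds in an unbroken alternating run, a triene. The double bonds C3-C6 and C2-C7 are both drawn cis. C4 is a methylene carbon: it holds two hydrogens, one of them H4, along with the benzene ring and C2.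

Which bonds change? The chain from C4 through C2, C7 and C3 to C6 holds five carbons, and H4 passes from one end of this stretch to the other. H4-C4 breaks and H4-C6 forms. C3-C6 drops to a single bond, and so does C2-C7. C7-C3 rises to a double bond, and so does C4-C2. The bonds of the vinyl group and of the benzene ring stay as drawn.

What is new in the product? C4 now bears one hydrogen, the benzene ring and a trans double bond to C2, while C6 has become a methylene carbon between the vinyl group and C3, with a cis double bond C7-C3 beside it.

Geometries from B3LYP-D3(BJ)/def2-SVP; on them electronic energies in the gas phase, barriers from the reactant at its lowest located minimum. -2.9 kcal/mol: by so much this step's barrier moves from B3LYP/def2-SVP, 39.2 kcal/mol, to B3LYP-D3(BJ)/def2-SVP, 36.3 kcal/mol. Among the 502 steps of its class computed alike the median move is -1.2 kcal/mol; between -2.9 kcal/mol and +0.6 kcal/mol lie eight of ten: this step lies at the lower edge of that span. The barrier at B3LYP/def2-SVP with the class's median added came within 1.8 kcal/mol of the barrier at B3LYP-D3(BJ)/def2-SVP in eight of ten or more of these steps: allow for as much on a next step of the class. Tried on this step: 38.0 kcal/mol expected, 36.3 kcal/mol found at B3LYP-D3(BJ)/def2-SVP: off by 1.7 kcal/mol, inside the allowance.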